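I begin with what is drawn. One member carries a cyano group on the five-membered ring `N#C[C:9]1=[CH:5]C[CH:4]=[CH:8]1`. The other carries a methyl group in the same place, `C[C:9]1=[CH:5]C[CH:4]=[CH:8]1`. The partner in both is `C[CH:7]=[O:1]`. The group sits on C9. C9 gains no new bond of its own. Its neighbour C5 does: C5-C7 forms. At the other end of the ring, C4-O1 forms. That makes two new bonds. C7-O1 drops to a single bond. C9-C8 rises to a double bond, while C5-C9 and C8-C4 drop to single bonds. I count six reacting atoms in the ring of the transition state, endo in both members. The one change is the group on C9, next to the atom that takes on C7.

Now the expectation from the structures alone. The forecaster reasoned that C5 would attack the carbonyl carbon C7. It thought positive character would gather on C9, C8 and C4. The forecaster expected a methyl group to raise the filled orbital of the ring and make C5 a keener attacker. It expected the same group to stabilise the positive character at C9. The forecaster argued that a cyano group would do the opposite. It would pull electron density out of the ring and weaken the push toward C7. The forecaster concluded that the methyl member would have the lower barrier, and it also put a figure on the gap.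

The level is ωB97M-V/def2-TZVP//B3LYP-D3(BJ)/def2-SVP in the gas phase and the energies are given in electronic energy, unless something else is named; a barrier is counted from the separated molecules. The blind forecast that the methyl member would have the lower barrier holds: the barrier in electronic energy above the separated molecules at ωB97M-V/def2-TZVP//B3LYP-D3(BJ)/def2-SVP in the gas phase for the methyl member, 20.4 kcal/mol, is lower than that for the cyano member, 22.3 kcal/mol. On the size of the gap, the blind forecast of 4.0 kcal/mol for the gap by which the methyl member would lie below the other, both barriers taken in electronic energy above the separated molecules at ωB97M-V/def2-TZVP//B3LYP-D3(BJ)/def2-SVP in the gas phase, came out 2.1 kcal/mol too large. In the calculation, the barrier in electronic energy above the separated molecules at ωB97M-V/def2-TZVP//B3LYP-D3(BJ)/def2-SVP in the gas phase of the cyano member lies 1.9 kcal/mol above that of the methyl member.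

Now I turn to the two saddle points. By bond order is meant the Wiberg bond order in the IAO basis, by charge the IAO charge, at B3LYP-D3(BJ)/def2-SVP. I take the two forming bonds at once. The optimised structures have C5-C7 at 1.97 Å and C4-O1 at 2.07 Å at the transition state of the methyl member and C5-C7 at 1.98 Å and C4-O1 at 2.04 Å at the transition state of the cyano member. The two members are about the same in the C5-C7 distance, the charge on C4 and the charge on C7, all at the transition state. C5-C7 is further along than C4-O1 at the transition state of the methyl member. The transition state is central in both members.

C5 stands beside the group. I read a charge of -0.15 e on C5 at the transition state of the methyl member and a charge of -0.13 e on C5 at the transition state of the cyano member. Then I go to O1, the atom that bonds to C4. The charge on O1 at the transition state of the methyl member, -0.48 e, is more negative than that at the transition state of the cyano member, -0.45 e.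

Where does the step end? The reaction energy in electronic energy between the separate, relaxed molecules of the two sides at ωB97M-V/def2-TZVP//B3LYP-D3(BJ)/def2-SVP in the gas phase for the methyl member, -11.9 kcal/mol, and that for the cyano member, -11.5 kcal/mol, are about the same.

One check remains, on the geometry's own level. There, the barrier in electronic energy above the separated molecules at B3LYP-D3(BJ)/def2-SVP in the gas phase for the cyano member, 18.2 kcal/mol, is higher than that for the methyl member, 16.9 kcal/mol.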